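On seeing the structures, the forecaster thought of a shift of one carbon from an atom to its neighbour. In the reactant `[H]/N=[C:9](N)\[N+:1](N)=[C-:7]\C`, C9 is bonded to N1, which carries the formal positive charge and an amino group. N1 is also bonded to C7, which carries the formal negative charge and a methyl group. C9 itself holds an amino group and an imino nitrogen. In the product `[H]/N=[C:9](N)\[C:7](C)=[N:1]\N`, C9 is attached to C7, and neither C7 nor N1 has a formal charge. Two bonds change: C9-C7 forms and C9-N1 breaks. The three reacting atoms make up a ring of three atoms at the transition state.

The forecaster pictured C9 bridging N1 and C7 in a triangle. It reasoned that the electron pair drawn on C7 would go into the new carbon-carbon bond, and that N1 would take up the electrons of the breaking bond. The forecaster judged that the step should release much energy, since a charge-separated species would become a neutral one. From that driving force the forecaster inferred that the transition state should lie close to the reactant. The breaking bond was therefore expected to be stretched only some way beyond its resting value, and the forming bond was expected to be still long. On the barrier the forecaster argued from two sides. A shift through a three-membered arrangement would usually be costly, it reasoned. The forecaster held that the driving force, the amino group on the migrating carbon and the methyl group on C7 should keep the cost within bounds.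

The geometry comes before the energies. The calculation starts from C9-N1 at 1.48 Å at the reactant end of the path and ends with C9-C7 at 1.50 Å at the product end of the path. Between these two minima, the calculation locates a saddle point with lengths of 1.78 Å for C9-C7 and 1.57 Å for C9-N1 at the transition state.

How far has each bond changed at that point? A convention is needed here: by bond order is meant the Wiberg bond order in the IAO basis, by charge the IAO charge, at B3LYP-D3(BJ)/def2-SVP. On that footing the calculation gives a C9-C7 bond order of 0.47 at the transition state and a C9-N1 bond order of 0.68. Expressed as progress, C9-C7 stands at 47% of its change in bond order, and C9-N1 stands at 26% of its change in bond order. As the calculation has it, at the transition state, C9-N1 is less advanced than C9-C7. For the pair as a whole, the two forming and breaking bonds have made 36% of their change in bond order on average at the transition state, and the calculation assigns a synchronicity of 0.71 at the transition state. As to the course of the change, along the path the bonds change in one stage.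

The charges on the three ring atoms can be followed in the same way. At the outset the calculation gives -0.17 e on C7 at the reactant end of the path, 0.34 e on C9 and 0.01 e on N1. At the saddle point it gives -0.08 e on C7 at the transition state, 0.36 e on C9 and -0.07 e on N1.

The energies require a convention of their own: the level is ωB97M-V/def2-TZVP//B3LYP-D3(BJ)/def2-SVP in the gas phase and the energies are given in electronic energy, unless something else is named; a barrier is counted from the minimum at the reactant end of the path. For the step as a whole the calculation gives a reaction energy of -41.0 kcal/mol in electronic energy between the minima at the two ends of the path at ωB97M-V/def2-TZVP//B3LYP-D3(BJ)/def2-SVP in the gas phase. For the height of the saddle point, three functionals were applied to one geometry, and the same saddle point gives a barrier in electronic energy above the minimum at the reactant end of the path in the gas phase of 36.4 kcal/mol at B3LYP-D3(BJ)/def2-SVP, 34.8 kcal/mol at M06-2X/def2-TZVP and 35.7 kcal/mol at ωB97M-V/def2-TZVP.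

What remains is the comparison, item by item. On the position of the transition state along the path, the blind forecast that the transition state would be early holds: the transition state is early. On the breaking bond, the blind forecast of 1.62 Å for C9-N1 at the transition state came out 0.05 Å too long, which counts as a hit. On the forming bond, the forecast of 2.10 Å for C9-C7 came out 0.32 Å too long. On the energy, the blind forecast of 27.0 kcal/mol for the barrier in electronic energy above the minimum at the reactant end of the path at ωB97M-V/def2-TZVP//B3LYP-D3(BJ)/def2-SVP in the gas phase came out 8.7 kcal/mol too low.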